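What do people mean by "the barrier" of this step, `COC(=O)C[C:7]#[N+:8][S-:4].C[C:5](CC(F)(F)F)=[O:3]>>COC(=O)C[C:7]1=[N:8][S:4][O:3][C@:5]1(C)CC(F)(F)F`, when I keep seeing different numbers for it?

Start with the bonds. Two bonds have to be made, C7-C5 and S4-O3, and no atom leaves either molecule. C5-O3 drops to a single bond. C7-N8 is drawn triple on the left and double on the right. On the left, N8 carries a formal plus charge and S4 a formal minus charge, and the product is drawn with neither. C7 holds a methylene link to the ester group, while C5 holds a methyl group and a methylene link to the trifluoromethyl group. Both molecules end up as one, and that one carries a five-membered ring.

As drawn, from left to right, this step is a 1,3-dipolar cycloaddition of a nitrile sulfide to a carbonyl group.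

This way round is one of two ways in which these two partners could add; calculation alone does not settle which way such partners take in an experiment.

Now your question gets sharper. How high is the saddle point between these two ends? And if we keep that saddle point exactly where it is, what happens to its height when another method works out the energy?

A height is a difference of energies, and any difference has to say what it is measured in and where it is measured from. Here is the convention for everything below: unless something else is named, an energy here is an electronic energy at ωB97M-V/def2-TZVP on geometries from B3LYP-D3(BJ)/def2-SVP in the gas phase and a barrier is counted from the separated molecules.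

This step has an 18.4 kcal/mol barrier above the separated molecules, in electronic energy at ωB97M-V/def2-TZVP//B3LYP-D3(BJ)/def2-SVP in the gas phase.

Now keep the structures untouched and change the method alone. With the saddle point and the minima on both sides kept as optimised at B3LYP-D3(BJ)/def2-SVP, the barrier in electronic energy above the separated molecules in the gas phase comes to 12.5 kcal/mol at B3LYP-D3(BJ)/def2-SVP, 21.2 kcal/mol at M06-2X/def2-TZVP, 17.1 kcal/mol at ωB97X-D/def2-SVP and 18.4 kcal/mol at ωB97M-V/def2-TZVP.

That makes four numbers for one saddle point, and each one needs its level quoted beside it. How far does each move from the level that produced the geometries? For one comparison, in electronic energy in the gas phase, the change from B3LYP-D3(BJ)/def2-SVP to M06-2X/def2-TZVP//B3LYP-D3(BJ)/def2-SVP raises the barrier, counted from the separated molecules, by 8.7 kcal/mol. Likewise, in electronic energy in the gas phase, the change from B3LYP-D3(BJ)/def2-SVP to ωB97X-D/def2-SVP//B3LYP-D3(BJ)/def2-SVP raises the barrier, counted from the separated molecules, by 4.6 kcal/mol.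

Finally, where does the step lead? The step shows a reaction energy of -2.2 kcal/mol between the minima at the two ends of the path, in electronic energy at B3LYP-D3(BJ)/def2-SVP in the gas phase. The calculation also gives a reaction energy of -14.5 kcal/mol between the minima at the two ends of the path, in electronic energy at ωB97M-V/def2-TZVP//B3LYP-D3(BJ)/def2-SVP in the gas phase.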